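Start with what is drawn. The anion `[N-:2]=[N+:10]=[N-:1]` is a chain of three nitrogens, with formal negative charges on the two ends, N2 and N1, and a positive charge on the middle atom, N10. Its partner `[Br:5][CH2:3][CH:9]1CC1` is a three-membered carbon ring carrying a bromomethyl group. The ring carbon C9 holds that side chain and also one hydrogen, H9. The methylene carbon C3 sits between C9 and the bromine Br5. So the hydrogen and the bromine stand on neighbouring carbons.

The products are `[N-:1]=[N+:10]=[NH:2]`, `[Br-:5]` and `[CH2:3]=[C:9]1CC1`. Reading one side against the other, the end nitrogen takes the hydrogen: N2-H9 forms. The ring carbon gives that hydrogen up: H9-C9 breaks. Bromide departs: C3-Br5 breaks. The bond C9-C3 rises to a double bond, which stands outside the ring in the alkene. The three-membered ring itself stays closed throughout. The whole reaction is `[N-:2]=[N+:10]=[N-:1].C1C[CH:9]1[CH2:3][Br:5]>>[NH:2]=[N+:10]=[N-:1].[Br-:5].C1C[C:9]1=[CH2:3]`, and the transition state found for it has the anti shape.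

Three things are open. Where do the atoms stand, and what is the energy, at the two ends of the stretch in which the bonds change? Is the hydrogen handed over in one motion, or does it leave carbon and reach nitrogen at separate times? And how high is the barrier?

Two conventions are needed for what comes next. For the energies, energies are given in electronic energy at B3LYP-D3(BJ)/ma-def2-SVP (no p functions on hydrogen) in a conductor-like polarizable continuum model of acetonitrile, unless something else is named, and a barrier is counted from the complex of the two partners; the geometries were optimised in that medium too. For the bonding, charges are IAO charges and bond orders are Wiberg bond orders in the IAO basis.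

Look at the reactant end, at the distance from the nitrogen to the hydrogen and at the two bonds that are to go. By the calculation, 3% into the stretch of the path in which the bonds change, the electronic energy at B3LYP-D3(BJ)/ma-def2-SVP (no p functions on hydrogen) in a conductor-like polarizable continuum model of acetonitrile stands at 4.6 kcal/mol above the complex of the two partners; N2-H9 is 2.01 Å long (bond order 0.05), H9-C9 is 1.10 Å long (0.86), C3-Br5 is 2.07 Å long (0.92).

The next thing to watch is the hydrogen itself, which sits between a carbon and a nitrogen. How do its two bonds behave along the way? The calculation finds that along the path H9-C9 and N2-H9 change together.

Where is the top of the path? By the calculation, the transition state comes at 62% of the stretch of the path in which the bonds change. As for its height, the calculation gives a 24.7 kcal/mol barrier in electronic energy above the complex of the two partners at B3LYP-D3(BJ)/ma-def2-SVP (no p functions on hydrogen) in a conductor-like polarizable continuum model of acetonitrile. With the energy taken again on the same geometries, it gives a 32.7 kcal/mol barrier in electronic energy above the complex of the two partners at ωB97M-V/def2-TZVP//B3LYP-D3(BJ)/ma-def2-SVP (no p functions on hydrogen) in a conductor-like polarizable continuum model of acetonitrile.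

What remains is the product end. There the points to check are the hydrogen's new home on nitrogen and the distance of the bromine from its former carbon. By the calculation, 97% into the stretch of the path in which the bonds change, the electronic energy at B3LYP-D3(BJ)/ma-def2-SVP (no p functions on hydrogen) in a conductor-like polarizable continuum model of acetonitrile stands at 13.3 kcal/mol above the complex of the two partners; N2-H9 is 1.05 Å long (bond order 0.79), H9-C9 is 1.93 Å long (0.07), C3-Br5 is 2.92 Å long (0.04).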